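Shown `FC(CO[C@@]([O-:7])(C1=CC(=O)[C@](c2sc(cc2)C)(C)O1)[NH2+:2]CCC)(F)F.c1[c:9]([nH:3]ccc1)=[O:8]>>C(CO[C@@]([NH:2]CCC)([OH:7])C1=CC(=O)[C@@](O1)(C)c1ccc(s1)C)(F)(F)F.[OH:8][c:9]1[n:3]cccc1`, the forecaster thought of the pyridone as a partner working on both charged ends of the adduct at once.

Read the drawing plainly. On the left, N2 carries a propyl group, H2, a second hydrogen and a positive charge. N2 is bonded to a tetrahedral carbon that bears O7 with a negative charge, a trifluoroethoxy oxygen and a five-membered ring. That ring contains one oxygen and a ketone group, and one of its carbons carries a methyl group and a methylthiophene group. The pyridone is a six-membered ring with H3 on N3 and O8 on C9. On the right, N2 is a neutral amine nitrogen and O7 carries the former H3, while the pyridone ring has become a hydroxypyridine with the former H2 on O8. O7-H3 and H2-O8 form, N2-H2 and N3-H3 break, and O8-C9 becomes a single bond.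

In kind, the step is a proton relay by way of 2-pyridone which converts a zwitterionic tetrahedral adduct into the neutral one.

The forecaster judged the charge-separated reactant to be very unstable in the gas phase. It reasoned that the alkoxide would be a strong base and the ammonium a good acid. It expected the neutralising of both charges to release a great deal of energy. The forecaster concluded that the barrier should pay for little beyond squeezing the cyclic array of atoms together.

The forecaster expected O7 to pull hardest on H3. It reasoned that the bare oxygen anion would be the strongest driving force and that the hydrogen on N3 would be fairly acidic. It pictured the ring taking on anion character, and it thought that this would make O8 much more basic and draw H2 from N2. N3-H3 should therefore be clearly stretched at the transition state, and N2-H2 should be stretched less.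

Now the energies. OrbMol v2 (a neural network potential) provided the energies and structures. Barriers start from the path's first minimum, in gas-phase electronic energy; at the start of the path the molecules form a single complex.

For the step as a whole the calculation gives a reaction energy that comes to -1.1 kcal/mol between the two end minima, where the products stay together as one complex. At this level and between these minima, the step releases less energy than the forecaster expected. The reactant faces a barrier that comes to 6.2 kcal/mol. The blind forecast of 3.0 kcal/mol for the barrier was 3.2 kcal/mol too low. Just one starting conformer and arrangement of the partners was followed.

On the N2 side the optimised structures give an N2-H2 separation of 1.05 Å in the path's first minimum and an N2-H2 distance of 1.39 Å at the saddle point. The guess of 1.20 Å for N2-H2 came out 0.19 Å too short.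

At O8 the structures carry an H2-O8 distance of 1.14 Å in the transition structure and an H2-O8 distance of 0.99 Å in the path's last minimum. At O7 they carry an O7-H3 distance of 1.36 Å at the transition state and an O7-H3 distance of 1.00 Å at the end of the path.

Bond orders are of Wiberg's kind, taken from GFN2-xTB. Around H2 the figures are an N2-H2 bond order of 0.32 at the saddle and an H2-O8 bond order of 0.54. Around H3 they are an O7-H3 bond order of 0.27 and an N3-H3 bond order of 0.61. The bond between O8 and C9 stands at an O8-C9 bond order of 1.30.

At N3 the optimised structures show N3-H3 at 1.04 Å at the reactant end and an N3-H3 distance of 1.15 Å in the transition state. The forecast of 1.45 Å for N3-H3 ended up 0.30 Å too long. The potential approximates ωB97M-V with def2-TZVPD. The energy of the saddle point was lowered by three tenths of a kcal/mol, to match DFT on similar steps. The electronic energies contain no zero-point energy, and a hydrogen moves in this step.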